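The bonds that have to be made and broken are named by the labels in `C1CCC(/[CH:7]=[CH:3]/[CH:5]=[CH:9]\[CH:2]=[CH2:4])C1>>C1CCC([C@H:7]2[CH2:4][CH:2]=[CH:9][CH:5]=[CH:3]2)C1`. As drawn, from left to right, this step is a 6 pi electrocyclic ring closure. One bond has to be made, C4-C7, and it joins the two ends of a chain of six carbons. No bond has to be broken outright; the other changes all lie in bond order along that chain. The reactant is an open-chain conjugated triene whose carbons run C7, C3, C5, C9, C2, C4, with double bonds at C3-C7, C9-C5 and C4-C2. C4 is a methylene end, bearing two hydrogens and bonded to C2 alone among the chain carbons. C7, the other end, bears one hydrogen and a cyclopentyl group, the sole substituent on the chain. C3, C5, C9 and C2 each bear one hydrogen. The middle double bond, C9-C5, is drawn cis, with C3 and C2 on the same side of it. The double bond C3-C7 is drawn trans, with the cyclopentyl group and C5 on opposite sides of it. Along the chain, C4-C7 forms as a new single bond. C2-C9 rises to a double bond, and C5-C3 rises to a double bond. C3-C7 drops to a single bond, C9-C5 drops to a single bond, and C4-C2 drops to a single bond. What is new in the product is a six-membered ring with two double bonds, a cyclohexadiene. C7 is now a ring carbon with a configuration drawn at it, bearing one hydrogen, the cyclopentyl group, C3 and C4. C4 is now a ring methylene, bearing two hydrogens between C7 and C2. Barriers from the reactant at its lowest located minimum, in electronic energy, in the gas phase, on geometries optimised at B3LYP-D3(BJ)/def2-SVP. At M06-2X/def2-TZVP this step's barrier is 31.1 kcal/mol, at ωB97M-V/def2-TZVP 30.7 kcal/mol: a move by -0.4 kcal/mol. The class's own record, 171 steps computed alike: a median move of -0.4 kcal/mol, eight of ten from -1.0 kcal/mol to +0.2 kcal/mol: this step lies inside that span. The class's median move, -0.4 kcal/mol, is small: what counts on a next step of this class computed alike is the allowance: the barrier at M06-2X/def2-TZVP with the median added came within 0.6 kcal/mol of the barrier at ωB97M-V/def2-TZVP in eight of ten or more of these steps. Tried on this step: 30.7 kcal/mol expected, 30.7 kcal/mol found at ωB97M-V/def2-TZVP: off by 0.0 kcal/mol, inside the allowance.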